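`FC(F)(F)[C@H:8]([CH:2]=[CH2:6])[CH2:5][C:3](C(F)(F)F)=[CH2:7]`

The ring to watch holds six carbons: at the transition state the reacting atoms C5, C3, C7, C6, C2 and C8 form a ring of six atoms, in a chair. The step as drawn runs `FC(F)(F)[C@H:8]([CH:2]=[CH2:6])[CH2:5][C:3](C(F)(F)F)=[CH2:7]>>FC(F)(F)/[CH:8]=[CH:2]\[CH2:6][CH2:7][C:3](C(F)(F)F)=[CH2:5]`. The step drawn here, read from left to right, is a Cope rearrangement.

Take the left-hand structure first. C8 carries a trifluoromethyl group and is bonded to C2 of a vinyl group, whose terminal carbon is C6. C8 is also bonded to the methylene carbon C5, and C5 is bonded to C3, which carries another trifluoromethyl group and the methylene end C7. Now the right-hand structure. C6-C7 forms and joins the two methylene ends C6 and C7. C8-C5 breaks. C2-C8 rises to a double bond, and so does C5-C3. C6-C2 drops to a single bond, and so does C3-C7.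

How high is the barrier to this reshuffling of bonds? And how far does that number differ from one level of theory to another?

The saddle point and the minima on both sides were optimised at B3LYP-D3(BJ)/def2-SVP; each other level is a single point on those geometries. The setting, unless another is named: electronic energy, B3LYP-D3(BJ)/def2-SVP, the gas phase, with a barrier measured from the reactant at its lowest located minimum. For a start, the calculation gives a 33.2 kcal/mol barrier in electronic energy above the reactant at its lowest located minimum at B3LYP-D3(BJ)/def2-SVP in the gas phase. Keeping those geometries, the first single point comes to a 36.1 kcal/mol barrier in electronic energy above the reactant at its lowest located minimum at M06-2X/6-311+G(d,p)//B3LYP-D3(BJ)/def2-SVP in the gas phase. Next comes a 39.2 kcal/mol barrier in electronic energy above the reactant at its lowest located minimum at ωB97X-D/6-311+G(d,p)//B3LYP-D3(BJ)/def2-SVP in the gas phase. The third single point gives a 39.1 kcal/mol barrier in electronic energy above the reactant at its lowest located minimum at ωB97M-V/def2-TZVP//B3LYP-D3(BJ)/def2-SVP in the gas phase.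

What about the two ends of the step, reactant against product? The optimised structures give a 1.5 kcal/mol reaction energy in electronic energy between the reactant and the product, each at its lowest located minimum at B3LYP-D3(BJ)/def2-SVP in the gas phase. The single points give a 2.1 kcal/mol reaction energy in electronic energy between the reactant and the product, each at its lowest located minimum at M06-2X/6-311+G(d,p)//B3LYP-D3(BJ)/def2-SVP in the gas phase, then a 1.7 kcal/mol reaction energy in electronic energy between the reactant and the product, each at its lowest located minimum at ωB97X-D/6-311+G(d,p)//B3LYP-D3(BJ)/def2-SVP in the gas phase. The third one comes to a 2.1 kcal/mol reaction energy in electronic energy between the reactant and the product, each at its lowest located minimum at ωB97M-V/def2-TZVP//B3LYP-D3(BJ)/def2-SVP in the gas phase.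

Back to the barrier, now set against the level of the geometry. Taking the single points in the same sequence, in electronic energy in the gas phase, the change from B3LYP-D3(BJ)/def2-SVP to M06-2X/6-311+G(d,p)//B3LYP-D3(BJ)/def2-SVP raises the barrier, counted from the reactant at its lowest located minimum, by 2.9 kcal/mol. With the next single point, in electronic energy in the gas phase, the change from B3LYP-D3(BJ)/def2-SVP to ωB97X-D/6-311+G(d,p)//B3LYP-D3(BJ)/def2-SVP raises the barrier, counted from the reactant at its lowest located minimum, by 6.0 kcal/mol. With the remaining one, in electronic energy in the gas phase, the change from B3LYP-D3(BJ)/def2-SVP to ωB97M-V/def2-TZVP//B3LYP-D3(BJ)/def2-SVP raises the barrier, counted from the reactant at its lowest located minimum, by 5.9 kcal/mol.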